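What barrier does the step `O=[C:3](CO)[NH:6][CH3:7]>>O=[C:3](CO)[NH2+:6][CH2-:7]` have in two kinds of calculation on one set of geometries, where does it stand among its class, and what is to be allowed for on a next step of that class? The class of this step gathers steps that start from one molecule, drawn from two public data sets and recomputed alike, in each of which, as here, a hydrogen-nitrogen bond forms and a carbon-hydrogen bond breaks. For the class it counts which bonds change and which of them share an atom, nothing else in the molecule; no member has more than 9 non-hydrogen atoms.

N6-H7 has to be made and C7-H7 has to be broken, and both bonds share H7, which passes from the methyl carbon C7 to the nitrogen N6 directly bonded to it. The reactant is a neutral secondary amide. Its carbonyl carbon C3 bears the carbonyl oxygen and a hydroxymethyl group, and C3 is bonded to N6. Besides C3 and C7, N6 bears one hydrogen, which gives it three bonds and a lone pair. C7 stands at the end of the chain: apart from N6, its partners are three hydrogens, H7 among them. No charge is drawn anywhere in the reactant. The product has the new bond N6-H7. N6 now bears two hydrogens, C3 and C7, four bonds in all, and a formal positive charge. C7 now bears two hydrogens and a formal negative charge, as a methylene end beside N6. The two formal charges stand on adjacent atoms and cancel, and the product as a whole is a neutral ylide.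

The geometries come from B3LYP-D3(BJ)/def2-SVP; the barriers, electronic energies in the gas phase, count from the minimum at the reactant end of the path. -2.5 kcal/mol: by so much this step's barrier moves from B3LYP-D3(BJ)/def2-SVP, 99.8 kcal/mol, to ωB97M-V/def2-TZVP, 97.3 kcal/mol. For that change the class's median is -0.8 kcal/mol over 223 steps computed alike; eight of ten lie between -2.2 kcal/mol and +1.9 kcal/mol; this step lies under the lower end of that span. Here the allowance outweighs the class's median move, -0.8 kcal/mol; for a next step of this class computed alike, add the class's median to its barrier at B3LYP-D3(BJ)/def2-SVP and allow 2.7 kcal/mol either way for the barrier at ωB97M-V/def2-TZVP: eight of ten or more of the counted steps lay inside. This step itself: 99.8 kcal/mol at B3LYP-D3(BJ)/def2-SVP against 97.3 kcal/mol at ωB97M-V/def2-TZVP, 2.5 kcal/mol apart; with the median added 99.0 kcal/mol, 1.7 kcal/mol apart: within the allowance; the allowance is the greater distance from the median to an end of the span, so a step past the end nearer the median may still lie within it. This step belongs to the 223 steps counted.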